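The forecaster thought at once of the ring in the substrate as poor in electrons and of the methyl vinyl ether as rich in them: `[n:2]1[n:4][c:11]([n:9][n:1][c:5]1C)-c1ccc(cc1)C(Nc1nc(-c2occc2)c(-c2ccccc2)cn1)=O.CO[CH:3]=[CH2:10]>>c1ccc(cc1)-c1cnc(NC(=O)c2ccc([C@@:11]34[N:4]=[N:2][C@:5](C)([C@H:3]([CH2:10]4)OC)[N:1]=[N:9]3)cc2)nc1-c1ccco1`. The forecaster had the structures, the changing bonds, the method and the questions, but no number. This is a cycloaddition of an alkene to a tetrazine, as far as the bicycle that still holds nitrogen.

The forecaster reasoned that the methoxy group would push electron density onto the terminal carbon C10. It judged that C3 would take on cationic character. C10 was expected to attack C11, the ring carbon bearing the aryl group. The forecaster argued that the para amide on that aryl group would withdraw electrons mildly. C3 was expected to bond to C5, which should be less electrophilic with its weakly donating methyl group. The forecaster concluded that C11-C10 would be the shorter of the two new bonds at the saddle point, and that C5-C3 would be clearly longer. It reasoned that a carbon stabilised by oxygen would feel less need to bond early.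

The barrier was argued on separate grounds. The forecaster assumed that contacts between the ether and the ring would hold the two partners together and add to the climb. It judged that a simple enol ether would react moderately easily but not fast. The aryl group should help slightly by lowering the acceptor orbital, while the methyl group should hinder slightly.

The coordinates and energies were obtained with OrbMol v2, which is a neural network potential. The potential approximates ωB97M-V with def2-TZVPD. Geometries and energies both include a correction from a small network trained on similar steps at the potential's target DFT level. Values are gas-phase electronic energy, measured from the complex of the two partners.

The calculation arrives at a 22.1 kcal/mol barrier. The blind forecast of 15.0 kcal/mol for the barrier lies 7.1 kcal/mol under the calculated value. The overall balance of the step is a -10.1 kcal/mol reaction energy from the first minimum to the last. Just one starting arrangement and conformer of the partners was followed.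

The structures come next. Bond orders (Wiberg) and charges were taken from GFN2-xTB. In the drawn product two bonds have formed, C11 to C10 and C5 to C3. There C10-C3 has dropped to a single bond, and N1-N9 and N4-N2 are double bonds of the bicycle.

In the product the bond from C11 appears as C11-C10 at 1.55 Å at the path's end. Between the partners, the computed structure has C11-C10 of length 2.00 Å at the saddle point. The guess of 2.06 Å for C11-C10 is 0.06 Å longer than the calculated value. That same bond carries a share of its final strength, with C11-C10 with a bond order of 0.41.

Inside the ring, the bonds around C11 show N9-C11 with a bond order of 1.19 and C11-N4 with a bond order of 1.18. Those around C5 show C5-N1 with a bond order of 1.24 and C5-N2 with a bond order of 1.24. The two nitrogen pairs show N1-N9 with a bond order of 1.54 and N4-N2 with a bond order of 1.56. The alkene bond of the ether stands as C10-C3 with a bond order of 1.44, and the new bond at the methyl-bearing carbon as C5-C3 with a bond order of 0.25.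

In the product this second new bond appears as C5-C3 at 1.56 Å at the product end. The computation gives a C5-C3 length of 2.21 Å at the saddle. The forecast of 2.52 Å for C5-C3 is 0.31 Å longer than the calculated value.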